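`C/[N:1]=[N+:3](\C)[N-:6]C(=O)C(F)(F)F.[CH:2]#[CH:5]>>C[N:1]1[N:3](C)[N:6](C(=O)C(F)(F)F)[CH:5]=[CH:2]1`

`CCOC(=O)[N-:6]/[N+:3](C)=[N:1]/C.[CH:2]#[CH:5]>>CCOC(=O)[N:6]1[N:3](C)[N:1](C)[CH:2]=[CH:5]1`

Taken from left to right as drawn, the one reaction is a 1,3-dipolar cycloaddition of an azimine to an alkyne and so is the other.

The single change between the two reactions lies on N6: the trifluoroacetyl member carries a trifluoroacetyl group there, the ethoxycarbonyl member an ethoxycarbonyl group. The left-hand side of each reaction holds two separate molecules, an open-chain azimine and acetylene. The azimine chain runs N1, N3, N6, with a double bond between N1 and N3, a formal positive charge on N3 and a formal negative charge on N6. In acetylene, a triple bond joins C2 and C5. The right-hand side of each reaction holds one molecule, with a five-membered ring of N1, N3, N6, C5 and C2. In both members alike, the right-hand side has two bonds absent from the left-hand side, N1-C2 and N6-C5. The double bond N1-N3 drops to a single bond, the triple bond C2-C5 becomes a double bond, and the formal charges on N3 and N6 are gone. On the left-hand side the changed group is bonded through its carbonyl carbon to the negatively charged N6 at the end of the chain. On the right-hand side it is bonded the same way to N6 as a ring atom. It therefore sits directly on an atom whose bonds change.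

Lower means further towards the negative; at 1.0 kcal/mol or less apart, two reaction energies are too close to call; the level B3LYP-D3(BJ)/def2-SVP and electronic energy are common to the four reaction energies; the structures of reactants and products were optimised once, in the gas phase, and both media use them; a reaction energy is, for both members, the difference between the separate, relaxed molecules of the two sides, left-hand side subtracted from right-hand side. For the reaction energy in the gas phase the calculation returns -64.6 kcal/mol for the trifluoroacetyl member and -66.5 kcal/mol for the ethoxycarbonyl member; the ethoxycarbonyl member's reaction energy is the lower of the two, by 1.9 kcal/mol. In a conductor-like polarizable continuum model of acetonitrile the reaction energy of the trifluoroacetyl member is -56.0 kcal/mol and that of the ethoxycarbonyl member -58.3 kcal/mol: a difference of 2.3 kcal/mol, and the ethoxycarbonyl member lies lower. The ethoxycarbonyl member's reaction energy less the trifluoroacetyl member's equals the energy of an exchange on paper, in which the ethoxycarbonyl member's reaction runs forwards and the trifluoroacetyl member's backwards. As the medium changes, the trifluoroacetyl member's reaction energy shifts by +8.6 kcal/mol, the ethoxycarbonyl member's by +8.2 kcal/mol; that takes the difference from -1.9 kcal/mol to -2.3 kcal/mol: a change of 0.4 kcal/mol. From 377 reactions of this class 570 pairs were formed and counted: by size, reaction energies shift by 6.7 kcal/mol in the median and differences change by 1.4 kcal/mol; eight in ten differences change by no more than 3.1 kcal/mol; a lower member can be named in the gas phase in 447 pairs: in the conductor-like model of acetonitrile the same member is lower in 399, the other in 4, and the call is too close in 44; this pair is part of that count. For a pair of the class that was not counted, take the difference as it stands in the gas phase and use that value in the conductor-like model of acetonitrile: eight pairs out of ten stay within 3.1 kcal/mol; of the 447 ranked pairs the ranking survives in 399; one reaction energy alone shifts by 6.7 kcal/mol in the median, at least double the 1.4 kcal/mol of a difference; what is measured is the change of medium, not the error of the continuum model. For this pair the rule is off by 0.4 kcal/mol, a miss within the 3.1 kcal/mol that covers eight pairs in ten; the ranking is the same both times: the ethoxycarbonyl member lies lower in the gas phase and in the conductor-like model of acetonitrile.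

How often such an estimate holds was counted on some computed cases of the class; for further cases it may hold less often.

On the same geometries the more reliable ωB97M-V/def2-TZVP gives gas-phase reaction energies of -61.0 kcal/mol for the trifluoroacetyl member and -64.3 kcal/mol for the ethoxycarbonyl member.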